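Exam question: in the step `CC/[N+:6]([O-:9])=[CH:5]/c1ccccc1.CS[C:7]#[CH:8]>>CC[N:6]1[O:9][CH:8]=[C:7](SC)[C@@H:5]1c1ccccc1`, which bonds change, where does the transition state lie on the way from the reactant end to the product end, and how high is the barrier?

Answer: the nitrone `CC/[N+:6]([O-:9])=[CH:5]/c1ccccc1` carries a phenyl ring and one hydrogen on C5 and an ethyl group on N6. C5 and N6 are joined by a double bond; N6 bears the formal positive charge, and its neighbour O9 bears the formal negative charge. The alkyne `CS[C:7]#[CH:8]` has a methylthio group on C7 and one hydrogen on C8, with a triple bond between these two carbons. In the product `CC[N:6]1[O:9][CH:8]=[C:7](SC)[C@@H:5]1c1ccccc1` every one of these groups stays on its atom: the phenyl ring and the hydrogen on C5, the ethyl group on N6, the methylthio group on C7, the hydrogen on C8.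

As drawn, from left to right, this step is a 1,3-dipolar cycloaddition of a nitrone to an alkyne.

Two bonds form, C5-C7 and O9-C8. C5-N6 drops to a single bond. C7-C8 is drawn as a triple bond on the left and as a double bond on the right. The ring of the product has five members, C5, N6, O9, C8 and C7, and in it N6 and O9 carry no formal charge. C5 is a stereocentre in the product as drawn.

Two conventions hold for all that comes next. Unless something else is named, an energy here is an electronic energy at B3LYP-D3(BJ)/def2-SVP in the gas phase and a barrier is counted from the complex of the two partners. Bond orders are Wiberg bond orders in the IAO basis and charges are IAO charges.

Now the path itself, from the reactant end onward. Where does the transition state lie? The transition state lies at 44% of the stretch of the path in which the bonds change. The atoms to watch are C5 and C7, and O9 and C8, the ends of the two new bonds. The point at 44% of the stretch of the path in which the bonds change has an electronic energy at B3LYP-D3(BJ)/def2-SVP in the gas phase of 16.9 kcal/mol above the complex of the two partners, with 2.27 Å for C5-C7 (bond order 0.30), 1.96 Å for O9-C8 (0.40).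

How far have the two forming bonds come at the transition state? The two forming bonds have made 34% of their change in bond order at the transition state, on average: by that measure (under 40% early, over 60% late) it is early; where it lies on the way, in per cent of the stretch, is another measure.

How high is the barrier? The calculation arrives at a barrier that comes to 16.9 kcal/mol above the complex of the two partners, in electronic energy at B3LYP-D3(BJ)/def2-SVP in the gas phase. Right beside it stands a barrier that comes to 19.4 kcal/mol above the complex of the two partners, in electronic energy at ωB97M-V/def2-TZVP//B3LYP-D3(BJ)/def2-SVP in the gas phase. Along the path the bonds change in one stage.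

Then the eye goes back to C5-C7 and O9-C8. The point at 99% of the stretch of the path in which the bonds change has an electronic energy at B3LYP-D3(BJ)/def2-SVP in the gas phase of 22.9 kcal/mol below the complex of the two partners, with 1.60 Å for C5-C7 (bond order 0.92), 1.41 Å for O9-C8 (1.00). At 99% of that stretch the path is not yet at its end: the energy there lies 11.4 kcal/mol above the minimum at the product end of the path. The step has a reaction energy of -34.3 kcal/mol between the minima at the two ends of the path, in electronic energy at B3LYP-D3(BJ)/def2-SVP in the gas phase.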